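Look at the board, all of you: `c1(ccc(cc1)[C@H](C[C@:7](OCC(F)(F)F)([O-:3])[NH2+:9]CCC)Cc1[nH]c2ccc(C(F)(F)F)cc2n1)Cl.[O:2]=[c:4]1[nH:6]cccc1>>c1c2[nH]c(nc2cc(C(F)(F)F)c1)C[C@@H](C[C@:7]([NH:9]CCC)(OCC(F)(F)F)[OH:3])c1ccc(Cl)cc1.c1[n:6][c:4](ccc1)[OH:2]`. What comes to mind at first sight? The forecaster thought of charge separation: a substrate with a negative oxygen and a positive nitrogen on one carbon should be very high in energy. It judged that the trifluoroethoxy group would help only modestly.

Now read the drawing for yourself. C7 bears O3, N9, the trifluoroethoxy group and a side chain with a chlorophenyl group. N9 carries H9. In the pyridone, a ring of six atoms, N6 carries H6 and its neighbour C4 carries the oxygen O2. Two bonds must break, N9-H9 and N6-H6, and two must form, O3-H6 and H9-O2. In the products O3 carries the former H6, O2 carries the former H9, and the ring is a hydroxypyridine.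

How high should the barrier be? The forecaster reasoned that neutralising the charges would be strongly downhill, even with a small cost for the change of pyridone tautomer. The forecaster concluded that the step would have a low barrier, reached very early. It expected a free energy barrier of small size and named a figure for it.

And the lengths of the changing bonds? The forecaster reasoned that O3 would be the strongest base present and that the proton on N6 would be fairly acidic. It expected O3-H6 to be nearly formed at the transition state. The forecaster pictured the pyridone taking on anionic character as H6 left, and that character would pull on H9. It expected N9-H9 to be moderately stretched and not fully broken, because the barrier should be early and low.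

Now for what the calculation holds.

In kind, the step is a proton relay through 2-pyridone that turns a zwitterionic tetrahedral adduct into the neutral form.

The neural network potential OrbMol v2 yielded the structures and energies.

Gas-phase free energy (low modes treated after Grimme, at 298 K and 1 atm) is meant, counted from the minimum on the reactant side, unless said otherwise; at the start of the path the molecules form one complex.

What about the energy balance? Here you have a -3.6 kcal/mol reaction energy between the path's two minima, the products lying together as one complex. And how high is the step? The calculation gives it a 1.4 kcal/mol barrier. The blind guess of 3.0 kcal/mol for the barrier lies 1.6 kcal/mol over the calculated value. The path was followed from a single starting conformer.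

What do you see around H6? On N6 the optimised structures have an N6-H6 length of 1.05 Å at the path's reactant end and an N6-H6 distance of 1.35 Å in the transition structure. On O3 you find an O3-H6 distance of 0.99 Å at the product end and an O3-H6 distance of 1.14 Å in the transition structure. The guess of 1.15 Å for O3-H6 is 0.01 Å longer than the calculated value.

How far have these bonds changed? Wiberg bond orders were taken from GFN2-xTB. The saddle point shows a bond order of 0.51 for O3-H6 in the transition state and a bond order of 0.35 for N6-H6. For the two carbon-oxygen bonds of the relay, the same structure has a bond order of 1.12 for O3-C7 and a bond order of 1.35 for O2-C4.

Now go over to H9. On O2 the computed geometries give H9-O2 of length 1.41 Å in the transition state and an H9-O2 distance of 0.99 Å at the product end. Set the two new bonds side by side: O3-H6 in the transition structure, 1.14 Å, is shorter than H9-O2, 1.41 Å. Their partner bonds to H9 appear as a bond order of 0.25 for H9-O2 in the transition state and a bond order of 0.62 for N9-H9.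

What is left? Look at N9. There you read an N9-H9 distance of 1.05 Å at the start of the path and an N9-H9 distance of 1.14 Å in the transition structure. The guess of 1.20 Å for N9-H9 is 0.06 Å longer than the calculated value. The potential stands in for ωB97M-V with def2-TZVPD. The energy of the saddle point was lowered by three tenths of a kcal/mol, a correction fitted to DFT on similar steps.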